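Exam question: trace the step `COC(=O)[C:4](C)=[N+:9]=[N-:3].COC(OC)[C:5]#[CH:2]>>COC(=O)[C@:4]1(C)[N:9]=[N:3][CH:2]=[C:5]1C(OC)OC` from its reactant end to its product end, and state where its transition state lies and how high its barrier is.

Start from what the structures show. The diazo reactant, `COC(=O)[C:4](C)=[N+:9]=[N-:3]`, has C4 as the carbon of its diazo unit. C4 carries a methyl group and an ester group, and the carbonyl carbon of that ester is bonded directly to C4. C4 is double bonded to N9, N9 is double bonded to N3, and the formal charges as drawn are plus on N9 and minus on N3. The alkyne reactant, `[CH:2]#[C:5]C(OC)OC`, has a triple bond between C5 and C2. C2 is the terminal carbon and carries one hydrogen. C5 carries a carbon that bears two methoxy groups and one hydrogen.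

The drawing joins C4 to C5 and N3 to C2. Two bonds form, C4-C5 and N3-C2. They close the ring of `COC(=O)[C@:4]1(C)[N:9]=[N:3][CH:2]=[C:5]1C(OC)OC`, and this ring counts five atoms: C4, N9, N3, C2 and C5. In that ring C4-N9 drops to a single bond and C5-C2 drops to a double bond. N9 and N3 are joined by a double bond there, and the drawn product has no formal charges. C4 bears four different groups as drawn: the methyl group, the ester group, N9 and C5. C2 keeps its hydrogen, and C5 keeps the carbon with the two methoxy groups.

As drawn, from left to right, this step is a 1,3-dipolar cycloaddition of a diazo compound to an alkyne.

The bonds to watch along the path are C4-C5 and N3-C2, and energies and bond orders now enter. Here the level is B3LYP-D3(BJ)/def2-SVP in the gas phase, energies are told in electronic energy and a barrier is measured from the complex of the two partners, save where something else is named. By bond order is meant the Wiberg bond order in the IAO basis.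

Where does the transition state lie? The transition state lies at 35% of the stretch of the path in which the bonds change. The atoms to read there are C4, C5, N3 and C2. 35% of the way along the stretch of the path in which the bonds change, the electronic energy at B3LYP-D3(BJ)/def2-SVP in the gas phase lies 19.9 kcal/mol above the complex of the two partners; C4-C5 measures 2.27 Å (bond order 0.29), N3-C2 measures 2.19 Å (0.31).

How high is the barrier? The climb comes out as a 19.9 kcal/mol barrier above the complex of the two partners, in electronic energy at B3LYP-D3(BJ)/def2-SVP in the gas phase. Beside it stands a 22.0 kcal/mol barrier above the complex of the two partners, in electronic energy at ωB97M-V/def2-TZVP//B3LYP-D3(BJ)/def2-SVP in the gas phase.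

How far have the two forming bonds come at the transition state? The two forming bonds have made 29% of their change in bond order at the transition state, on average: by that measure (under 40% early, over 60% late) it is early; where it lies on the way, in per cent of the stretch, is another measure. Along the path the bonds change in one stage.

On the product side of the barrier, the atoms to read are again C4, C5, N3 and C2. 98% of the way along the stretch of the path in which the bonds change, the electronic energy at B3LYP-D3(BJ)/def2-SVP in the gas phase lies 29.0 kcal/mol below the complex of the two partners; C4-C5 measures 1.60 Å (bond order 0.94), N3-C2 measures 1.52 Å (1.03). The path goes on beyond the point at 98% of that stretch: the energy there is still 12.5 kcal/mol above the minimum at the product end of the path. The calculation finds a -41.5 kcal/mol reaction energy between the minima at the two ends of the path, in electronic energy at B3LYP-D3(BJ)/def2-SVP in the gas phase.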